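In `C=CC[N+:4](=[CH2:1])[O-:8].C[C:3]#[C:7]CO>>C=CC[N:4]1[CH2:1][C:3](C)=[C:7](CO)[O:8]1`, the bonds to make are C1-C3 and O8-C7, and no bond is drawn as gone outright. As drawn, from left to right, this step is a 1,3-dipolar cycloaddition of a nitrone to an alkyne. The nitrone `C=CC[N+:4](=[CH2:1])[O-:8]` is built around N4, which bears a formal plus charge, a double bond to the methylene carbon C1, a single bond to O8 and an allyl group; O8 bears a formal minus charge. The alkyne `C[C:3]#[C:7]CO` has its triple bond between C3 and C7, with a methyl group on C3 and a hydroxymethyl group on C7. The one molecule on the right, `C=CC[N:4]1[CH2:1][C:3](C)=[C:7](CO)[O:8]1`, is a ring of five atoms in the order N4, C1, C3, C7, O8. Its formal charges are gone: N4 is a neutral ring nitrogen and O8 a neutral ring oxygen bonded to N4 and C7. C1-N4 drops to a single bond, and the methylene carbon C1 now stands between N4 and C3. C3-C7 drops to a double bond, the one double bond of the ring. C3 carries its methyl group on that double bond, and C7 its hydroxymethyl group along with the new bond to O8. Electronic energies in the gas phase are used throughout; one set of geometries, optimised at B3LYP-D3(BJ)/def2-SVP, serves both levels; each reaction energy is taken between the separate, relaxed molecules of the two sides. For this step the calculation gives a reaction energy of -51.2 kcal/mol at B3LYP-D3(BJ)/def2-SVP and of -42.3 kcal/mol at B3LYP-D3(BJ)/def2-TZVP: a shift of +8.9 kcal/mol. Over 416 counted steps of this class, the shift has a median of +7.6 kcal/mol, eight of ten from +6.4 kcal/mol to +8.9 kcal/mol; this step, one of those counted, lies at the upper end of that span. Given a further step of the class, its reaction energy at B3LYP-D3(BJ)/def2-SVP plus 7.6 kcal/mol stands for the one at B3LYP-D3(BJ)/def2-TZVP, with a margin of 1.3 kcal/mol, as far as that span reaches from the median; the margin tells how well the one level can stand in for the other in this class, not how accurate either is. Applied to this step, the rule turns -51.2 kcal/mol into -43.6 kcal/mol (plus 7.6 kcal/mol); the calculation at B3LYP-D3(BJ)/def2-TZVP has -42.3 kcal/mol, a gap of 1.3 kcal/mol, inside the margin.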